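What is the barrier of the step `FC(F)(F)[C:9]([CH:3]=[CH2:5])=[CH2:6].c1cncc(C[CH:4]=[O:7])c1>>FC(F)(F)[C:9]1=[CH:3][CH2:5][C@@H:4](Cc2cccnc2)[O:7][CH2:6]1`, and how does its value depend on the level of theory and the medium?

In the diene, the trifluoromethyl group sits on C9, which is double-bonded to the methylene end C6 and single-bonded to C3. C3 is double-bonded to the methylene end C5. In the aldehyde, C4 is double-bonded to O7 and carries the methylene group that links it to the pyridine ring. As drawn, from left to right, this step is a hetero-Diels-Alder reaction of a diene with a heterodienophile. The new bonds C5-C4 and C6-O7 form, and C3-C9 rises to a double bond. C5-C3, C9-C6 and C4-O7 each drop to a single bond. At the transition state the reacting atoms form a ring of six atoms, and the arrangement is endo.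

The forecaster reasoned that the trifluoromethyl group pulls electron density out of the diene, which would weaken its match with the aldehyde. It reasoned that the aldehyde must react through its intrinsic electrophilicity with no catalyst or acid present. The alkyl-type substituent on the aldehyde would give it no activation. The coiled shape of the diene should cost some energy as well. It concluded that these features would make the step harder than a textbook case. For the energy of the step, the forecaster reasoned that two pi bonds are traded for two sigma bonds. It expected a smaller gain than in an all-carbon closure because the strong carbon-oxygen pi bond would be sacrificed. It pictured a reasonably stable product ring.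

The setting, unless another is named: electronic energy, ωB97M-V/def2-TZVP//B3LYP-D3(BJ)/def2-SVP, the gas phase, with a barrier measured from the separated molecules. The calculation gives a barrier of 21.8 kcal/mol above the separated molecules, in electronic energy at ωB97M-V/def2-TZVP//B3LYP-D3(BJ)/def2-SVP in the gas phase. The blind forecast of 30.0 kcal/mol for the barrier in electronic energy above the separated molecules at ωB97M-V/def2-TZVP//B3LYP-D3(BJ)/def2-SVP in the gas phase lies 8.2 kcal/mol over the calculated value.

A reader can now vary the level alone: with the saddle point and the minima on both sides kept as optimised at B3LYP-D3(BJ)/def2-SVP, the barrier in electronic energy above the separated molecules in the gas phase comes to 15.2 kcal/mol at B3LYP-D3(BJ)/def2-SVP, 20.5 kcal/mol at M06-2X/6-311+G(d,p), 17.0 kcal/mol at PBE0-D3(BJ)/def2-TZVP, 18.4 kcal/mol at ωB97X-D/def2-SVP and 21.8 kcal/mol at ωB97M-V/def2-TZVP. Each shift is counted against the level of the geometry. From B3LYP-D3(BJ)/def2-SVP to M06-2X/6-311+G(d,p)//B3LYP-D3(BJ)/def2-SVP the barrier, counted from the separated molecules, rises by 5.3 kcal/mol; both barriers are in electronic energy in the gas phase. Next, from B3LYP-D3(BJ)/def2-SVP to PBE0-D3(BJ)/def2-TZVP//B3LYP-D3(BJ)/def2-SVP the barrier, counted from the separated molecules, rises by 1.8 kcal/mol; both barriers are in electronic energy in the gas phase. Finally, from B3LYP-D3(BJ)/def2-SVP to ωB97X-D/def2-SVP//B3LYP-D3(BJ)/def2-SVP the barrier, counted from the separated molecules, rises by 3.2 kcal/mol; both barriers are in electronic energy in the gas phase.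

Solvent models come at the end of the comparison. The barrier, counted from the separated molecules, rises by 1.6 kcal/mol on the way from the gas phase into a conductor-like polarizable continuum model of acetonitrile, at B3LYP-D3(BJ)/def2-SVP, in electronic energy, and the barrier, counted from the separated molecules, rises by 1.1 kcal/mol on the way from the gas phase into the SMD (solvation model based on density) continuum model of acetonitrile, at B3LYP-D3(BJ)/def2-SVP, in electronic energy. The barrier, counted from the separated molecules, moves by 0.8 kcal/mol on the way from the gas phase into a conductor-like polarizable continuum model of toluene, at B3LYP-D3(BJ)/def2-SVP, in electronic energy: the two values count as about the same. Then, the barrier, counted from the separated molecules, rises by 1.1 kcal/mol on the way from the gas phase into the SMD (solvation model based on density) continuum model of toluene, at B3LYP-D3(BJ)/def2-SVP, in electronic energy.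

The step leads to the dihydropyran ring. The path ends with a -25.3 kcal/mol reaction energy between the minima at the two ends of the path, in electronic energy at ωB97M-V/def2-TZVP//B3LYP-D3(BJ)/def2-SVP in the gas phase. The geometry's own level records a -23.0 kcal/mol reaction energy between the minima at the two ends of the path, in electronic energy at B3LYP-D3(BJ)/def2-SVP in the gas phase. The two sides show a -31.3 kcal/mol reaction energy between the separate, relaxed molecules of the two sides, in electronic energy at ωB97M-V/def2-TZVP//B3LYP-D3(BJ)/def2-SVP in the gas phase. The blind forecast of -20.0 kcal/mol for the reaction energy in electronic energy between the separate, relaxed molecules of the two sides at ωB97M-V/def2-TZVP//B3LYP-D3(BJ)/def2-SVP in the gas phase lies 11.3 kcal/mol over the calculated value.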